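`N#CC[C:5]#[N+:9][S-:3].C[C:6](C)=[N:4]CC#N>>C[C:6]1(C)[S:3][N:9]=[C:5](CC#N)[N:4]1CC#N`

`N#CC[C:5]#[N+:9][S-:3].C[C:6](C)=[N:4]C(F)(F)F>>C[C:6]1(C)[S:3][N:9]=[C:5](CC#N)[N:4]1C(F)(F)F`

The pair shown is made of two reactions of a single class: from left to right as drawn, a 1,3-dipolar cycloaddition of a nitrile sulfide to an imine each time.

Single change between the two: the group on N4, cyanomethyl in the cyanomethyl member, trifluoromethyl in the trifluoromethyl member. Left-hand side, each time: two separate molecules. One is the same nitrile sulfide in both members, with S3 on N9, N9 triple-bonded to C5 and a cyanomethyl group on C5; formal plus on N9, formal minus on S3. The other is an imine: C6 carries two methyl groups and is double-bonded to N4, and N4 carries the changed group. Right-hand side, each time: one molecule, with a five-membered ring running S3, N9, C5, N4, C6 and back to S3. Two bonds are new there, in both members: C5-N4 and S3-C6. No pair of atoms loses its bond outright, but C5-N9 is drawn double on the right, and N4-C6 drops to a single bond. The formal charges on N9 and S3 are gone too. The changed group is bonded straight to N4 through its own carbon on both sides: on the imine nitrogen at the left, on the ring nitrogen between C5 and C6 at the right. So the atom carrying it is itself one end of C5-N4 and of N4-C6.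

For both members the reaction energy is taken between the separate, relaxed molecules of the two sides, right-hand side less left-hand side; lower means more negative or less positive, and a lower member is named only where the two differ by more than 1.0 kcal/mol; the structures of reactants and products were optimised once, at B3LYP-D3(BJ)/def2-SVP, and their harmonic frequencies come from that level too; the level B3LYP-D3(BJ)/def2-SVP and the gas phase are common to the four reaction energies; each free energy is that of ideal gases at 1 atm and 298.15 K; two molecules end as one in both reactions: translation and rotation are given up for vibration, a loss of entropy that the free energy counts and the electronic energy does not.

In electronic energy the reaction energy of the cyanomethyl member is -48.2 kcal/mol and that of the trifluoromethyl member -43.3 kcal/mol, so that the cyanomethyl member lies 4.9 kcal/mol lower.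

In free energy the cyanomethyl member shows a reaction energy of -29.4 kcal/mol, the trifluoromethyl member one of -24.5 kcal/mol; the difference comes to 4.9 kcal/mol, and the lower value belongs to the cyanomethyl member.

Run the trifluoromethyl member's reaction forwards and the cyanomethyl member's backwards, on paper: the energy of that exchange is the trifluoromethyl member's reaction energy less the cyanomethyl member's.

The cyanomethyl member's reaction energy shifts by +18.8 kcal/mol between electronic energy and free energy; the trifluoromethyl member's shifts by +18.8 kcal/mol: the difference stays at +4.9 kcal/mol, the same to the tenth.

The count for this class covers 67 pairs built from 56 reactions: a reaction energy shifts by 17.4 kcal/mol in the median, a difference by 0.6 kcal/mol (sizes only); eight in ten differences change by 2.0 kcal/mol at most; for the 51 pairs that can be ranked in electronic energy, the ranking in free energy is the same in 47, reversed in none and too close to call in 4; this pair is part of that count.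

For a pair of the class that was not counted, no correction is applied: the difference in electronic energy is taken over in free energy, and eight times out of ten that misses by 2.0 kcal/mol or less; of the 51 ranked pairs the ranking survives in 47; the 0.6 kcal/mol of a difference compares with 17.4 kcal/mol for a reaction energy on its own: at least double; the counts compare one setting with the other and give no verdict on the harmonic treatment.

The rule holds exactly here: the difference is the same to the tenth at both settings; and the cyanomethyl member keeps the lower reaction energy from electronic energy to free energy.

How often such an estimate holds was counted on some computed cases of the class; for further cases it may hold less often.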